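`[CH:1]#[N+:3][CH2-:5].C[C:6](C(F)F)=[O:8]`

The carbonyl carbon C6 of `C[C:6](C(F)F)=[O:8]` bears a methyl group and a difluoromethyl group, while the nitrile ylide `[CH:1]#[N+:3][CH2-:5]` carries one hydrogen on its carbon end C1 and two on its methylene end C5, with a formal positive charge on N3 and a formal negative charge on C5. The product side is the single molecule `C[C@@:6]1(C(F)F)[CH:1]=[N:3][CH2:5][O:8]1`. The step drawn here, read from left to right, is a 1,3-dipolar cycloaddition of a nitrile ylide to a carbonyl group. Two bonds are new on the product side: C1-C6 forms between the carbon end of the ylide and the carbonyl carbon, and C5-O8 forms between the methylene end and the carbonyl oxygen. C6-O8 drops to a single bond, and the carbon-nitrogen triple bond of the ylide appears in the product as a double bond. The formal charges of the ylide are gone. The new ring has five members, one nitrogen and one oxygen among them. C6 is a stereocentre in the product, drawn with one defined configuration. Throughout this class two molecules become one; geometries, harmonic frequencies and energies are all computed at B3LYP-D3(BJ)/def2-SVP in the gas phase; for both reaction energies the reactant side's energy is taken off the product side's: a difference between the separate, relaxed molecules of the two sides; each species counts as an ideal gas at 1 atm, 298.15 K. This step's reaction energy: -57.2 kcal/mol in electronic energy, -37.6 kcal/mol in free energy; the correction is +19.6 kcal/mol. The entropy term alone comes to +15.0 kcal/mol: the product is one molecule where two moved and turned freely, and that motion is now vibration; the remaining +4.6 kcal/mol of the correction comes from zero-point energy and thermal enthalpy. Whatever the class, over 22,021 computed steps in which two molecules become one, the largest with 28 non-hydrogen atoms, the median of the corrections is +18.1 kcal/mol and four in five fall between +16.1 kcal/mol and +19.7 kcal/mol; without a class to go by, the estimate is the electronic reaction energy plus 18.1 kcal/mol, give or take 2.0 kcal/mol. The margin is too narrow for some kinds of joining, though, whose correction is only about 15 kcal/mol. Within the class, over 51 counted steps, the correction has its median at +19.9 kcal/mol; +18.4 kcal/mol to +20.6 kcal/mol holds four of five; the step told here stands inside that range. The finer rule puts the reaction energy in free energy of a further step of the class at its electronic reaction energy plus 19.9 kcal/mol, margin 1.5 kcal/mol, as far as that range reaches from the median; the margins told here describe the correction's spread, not the reaction energy's accuracy. The coarser rule, worked on this step, gives -39.1 kcal/mol where the calculation has -37.6 kcal/mol: 1.5 kcal/mol apart, inside the coarser rule's margin of 2.0 kcal/mol. With the class known, -57.2 kcal/mol plus 19.9 kcal/mol comes to -37.3 kcal/mol, which leaves 0.3 kcal/mol to the computed -37.6 kcal/mol, inside the class's margin of 1.5 kcal/mol; of the two the class's rule lands nearer.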